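`C/[CH:7]=[C:2](\C)C[NH:9][CH:6]=O`

Two bonds have to be made in this step, C6-C7 and N9-C2, and one, N9-C6, has to be broken. The reactant `C/[CH:7]=[C:2](\C)C[NH:9][CH:6]=O` is an open chain in which the formyl carbon C6 is attached to N9, and N9 is linked through a methylene group to C2, one end of the C2-C7 double bond. In the product `C[CH:7]([CH:6]=O)[C:2]1(C)C[NH:9]1` the formyl group stands on C7, N9 is bonded to C2, and a three-membered ring of C2, the methylene carbon and N9 has closed. The bond C2-C7 drops to a single bond. The formyl group thus passes from nitrogen to carbon while the nitrogen takes up the other alkene carbon. At the saddle point the reacting atoms form a ring of four atoms: C6, C7, C2 and N9.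

The saddle point and the minima on both sides of it were optimised once, and every other level enters as a single point on those structures. What the case can show is therefore limited to these levels and this saddle point. How high is the barrier at the level of the geometries, and what do the other two levels give for it? What is the energy of the ring product against the open chain? By how much does each barrier differ from that of the geometries' own level?

The convention comes first: the level is B3LYP-D3(BJ)/def2-SVP in the gas phase and the energies are given in electronic energy, unless something else is named; a barrier is counted from the minimum at the reactant end of the path. For the transfer of the formyl group with ring closure, the barrier in electronic energy above the minimum at the reactant end of the path in the gas phase, always with the saddle point and the minima on both sides as optimised at B3LYP-D3(BJ)/def2-SVP, comes to 71.7 kcal/mol at B3LYP-D3(BJ)/def2-SVP, 70.9 kcal/mol at M06-2X/def2-TZVP and 69.8 kcal/mol at ωB97M-V/def2-TZVP.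

The reaction energies are a separate matter. The geometries' own level yields a reaction energy of 28.0 kcal/mol in electronic energy between the minima at the two ends of the path at B3LYP-D3(BJ)/def2-SVP in the gas phase. The first set of single points returns a reaction energy of 21.5 kcal/mol in electronic energy between the minima at the two ends of the path at M06-2X/def2-TZVP//B3LYP-D3(BJ)/def2-SVP in the gas phase. The second set returns a reaction energy of 22.4 kcal/mol in electronic energy between the minima at the two ends of the path at ωB97M-V/def2-TZVP//B3LYP-D3(BJ)/def2-SVP in the gas phase.

There remain the shifts of the barrier, taken in the same order of levels. Set against B3LYP-D3(BJ)/def2-SVP, M06-2X/def2-TZVP//B3LYP-D3(BJ)/def2-SVP moves the barrier, counted from the minimum at the reactant end of the path, by 0.9 kcal/mol, which counts as about the same, both in electronic energy in the gas phase. Set against B3LYP-D3(BJ)/def2-SVP, ωB97M-V/def2-TZVP//B3LYP-D3(BJ)/def2-SVP lowers the barrier, counted from the minimum at the reactant end of the path, by 1.9 kcal/mol, both in electronic energy in the gas phase.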